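Which groups sit at the reacting atoms of this bridged lactone, and what does it turn into?

Take the structures as drawn: `CC(=O)[C:11]1=[CH:10][C@:6]2(Cl)[C:7](=O)[O:5][C@H:3]1[CH:9]=[CH:8]2>>O=[C:7]=[O:5].CC(=O)[c:11]1[cH:3][cH:9][cH:8][c:6](Cl)[cH:10]1`. As drawn, from left to right, this step is a retro-Diels-Alder loss of carbon dioxide from the bicyclic adduct of a 2-pyrone and an alkyne.

Start with the reactant, atom by atom. C6 is a bridgehead carrying chlorine and no hydrogen, and it is bonded to C7, C8 and C10. C7 is the carbonyl carbon of the lactone, single-bonded to O5, and O5 is joined to the other bridgehead, C3, which carries one hydrogen and is bonded to C9 and C11. Three bridges of two atoms each link C3 and C6: O5 and C7, the double bond between C8 and C9, and the double bond between C10 and C11. C11 carries an acetyl group, and C10 carries one hydrogen.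

On the product side stand two molecules. One is carbon dioxide, built from C7, O5 and the carbonyl oxygen on C7. The other is `CC(=O)[c:11]1[cH:3][cH:9][cH:8][c:6](Cl)[cH:10]1`, a benzene ring made of C3, C6, C8, C9, C10 and C11, with C10 standing between C6 and C11. The products hold no bond between atoms that were apart in the reactant. Two bonds are gone, C6-C7 and C3-O5, and O5-C7 rises to a double bond.

All energies are electronic energies in the gas phase; only the level of the energy changes: the geometries are those of B3LYP-D3(BJ)/def2-SVP; each reaction energy is taken between the separate, relaxed molecules of the two sides. This step's reaction energy is -50.9 kcal/mol at B3LYP-D3(BJ)/def2-SVP and -46.8 kcal/mol at ωB97M-V/def2-TZVP: a shift of +4.1 kcal/mol. Over 367 counted steps of this class, the median shift is +3.6 kcal/mol and eight of ten fall between +3.0 kcal/mol and +4.4 kcal/mol; this step is among those counted and lies inside that span. As to a further step of the class, its reaction energy at B3LYP-D3(BJ)/def2-SVP plus 3.6 kcal/mol stands for the one at ωB97M-V/def2-TZVP, usually to within 0.8 kcal/mol, as far as that span reaches from the median; the margin tells how well the one level can stand in for the other in this class, not how accurate either is. For this step the rule yields -50.9 kcal/mol plus 3.6 kcal/mol, that is -47.3 kcal/mol; at ωB97M-V/def2-TZVP the calculation gives -46.8 kcal/mol; 0.5 kcal/mol apart, inside the margin.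

How often such an estimate holds was counted on some computed cases of the class; for further cases it may hold less often.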